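A dimethylamide group, a methyl ester group and a trifluoromethyl group sit on the reacting carbons of `CN(C)C(=O)[CH:5]=[N+:7]=[N-:9].COC(=O)[C:2]#[C:8]C(F)(F)F>>COC(=O)[C:2]1=[C:8](C(F)(F)F)[N:9]=[N:7][C@H:5]1C(=O)N(C)C`. As drawn, from left to right, this step is a 1,3-dipolar cycloaddition of a diazo compound to an alkyne.

The diazo compound `CN(C)C(=O)[CH:5]=[N+:7]=[N-:9]` offers a chain of three reacting atoms: C5, N7 and N9. C5 bears one hydrogen and the carbonyl carbon of the dimethylamide group, whose nitrogen carries two methyl groups. C5 is drawn with a double bond to N7, and N7 with a double bond to N9. N7 carries the formal positive charge and N9 the formal negative charge. The alkyne `COC(=O)[C:2]#[C:8]C(F)(F)F` has a triple bond between C2 and C8, and neither carbon has a hydrogen. C2 bears the carbonyl carbon of the methyl ester group, and C8 bears the trifluoromethyl group.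

The two ends of the diazo chain bond to the two alkyne carbons, and the drawing says which goes where. C5, the carbon end, pairs with C2, the carbon with the ester group: the C5-C2 bond forms. N9, the nitrogen end, pairs with C8, the carbon with the trifluoromethyl group: the N9-C8 bond forms. No bond breaks and no atom is lost, and both nitrogens of the diazo group stay in the product. C5-N7 drops to a single bond, and C2-C8 drops to a double bond. N7-N9 is drawn as a double bond on both sides of the arrow.

The product `COC(=O)[C:2]1=[C:8](C(F)(F)F)[N:9]=[N:7][C@H:5]1C(=O)N(C)C` has a new ring of five atoms, C5, C2, C8, N9 and N7, and it carries neither formal charge. C5 now holds four different partners: its hydrogen, the dimethylamide group, C2 and N7. The product is drawn with one configuration there.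

Counted from the separated molecules; in this class two molecules meet at the saddle point; all at B3LYP-D3(BJ)/def2-SVP, geometries and harmonic frequencies too, as ideal gases at 298.15 K and 1 atm each. A Gibbs free energy of activation adds to the electronic barrier the changes in zero-point energy, thermal enthalpy and, times minus the temperature, entropy. The barrier goes from 5.6 kcal/mol in electronic energy to 21.5 kcal/mol in free energy: by +15.9 kcal/mol. The entropy term alone comes to +15.1 kcal/mol: at the saddle point two molecules move as one unit, and free motion has turned into vibration. 227 reactions of the class are counted: their median correction is +12.8 kcal/mol, and four of five run from +11.6 kcal/mol to +14.4 kcal/mol; here it lies over that range. A margin of 1.6 kcal/mol around the electronic barrier plus 12.8 kcal/mol took in at least four in five of these reactions: keep it for a further reaction. Here: 5.6 kcal/mol plus 12.8 kcal/mol makes 18.4 kcal/mol, against 21.5 kcal/mol computed: 3.1 kcal/mol apart, outside the margin.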